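The forecaster's first thought on seeing `C[N-:6][N+:8]#[C:5]C(F)(F)F.COB(OC)/[CH:3]=[CH:7]/C>>COB(OC)[C@H:3]1[N:6](C)[N:8]=[C:5](C(F)(F)F)[C@@H:7]1C` was that the trifluoromethyl group would make C5 strongly electrophilic and that the methylated N6 would be the nucleophilic end of the dipole.

As drawn, from left to right, this step is a 1,3-dipolar cycloaddition of a nitrile imine to an alkene.

Partner A is `C[N-:6][N+:8]#[C:5]C(F)(F)F`, which bears C5, N6 and N8, and partner B is `C/[CH:7]=[CH:3]/B(OC)OC`, which bears C3 and C7.

Reading the drawing: N6 carries a methyl group, N8 stands between N6 and C5, and C5 carries the trifluoromethyl group. C3 carries the boron with its two methoxy groups, and C7 carries a methyl group. Two bonds form, C5-C7 and N6-C3, while C7-C3 drops to a single bond and C5-N8 drops from a triple to a double bond. The product has a five-membered ring made of C3, N6, N8, C5 and C7.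

From here the forecaster mistook C7 for the more electron-rich alkene carbon, which in this alkenyl boronate is C3, and reasoned that C7 would bond to C5 ahead of N6 reaching C3. It thought as well that the boron group on C3 should stabilize negative charge there. The forecaster concluded that C5-C7 should be the shorter forming bond at the transition state and N6-C3 the longer one.

For the barrier, the forecaster argued that the dipole would be highly reactive. It reasoned that the trifluoromethyl group would narrow the frontier gap, and that the two substituents on the alkene would cost something. The forecaster expected a small electronic barrier, and it reasoned that bringing two molecules together would add an entropic penalty on top. The forecaster concluded that the transition state should lie early, since ring formation should release energy and the electronic barrier should be small.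

Now to the calculation. What follows is free energy (harmonic, 1 M) at ωB97M-V/def2-TZVP on geometries from B3LYP-D3(BJ)/def2-SVP in the gas phase, with each barrier counted from the separated molecules, wherever nothing else is named.

How high is the climb? The barrier in free energy (harmonic, 1 M) above the separated molecules in the gas phase, always with the saddle point and the minima on both sides as optimised at B3LYP-D3(BJ)/def2-SVP, comes to 12.1 kcal/mol at B3LYP-D3(BJ)/def2-SVP, 18.2 kcal/mol at M06-2X/6-311+G(d,p), 15.2 kcal/mol at ωB97X-D/def2-SVP, 20.4 kcal/mol at ωB97X-D/def2-TZVP and 18.8 kcal/mol at ωB97M-V/def2-TZVP. The blind forecast of 18.0 kcal/mol for the barrier in free energy (harmonic, 1 M) above the separated molecules at ωB97M-V/def2-TZVP//B3LYP-D3(BJ)/def2-SVP in the gas phase was 0.8 kcal/mol too low, which counts as a hit.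

Over the whole step the calculation arrives at a reaction energy of -52.7 kcal/mol at ωB97M-V/def2-TZVP//B3LYP-D3(BJ)/def2-SVP in the gas phase, in free energy (harmonic, 1 M), between the separate, relaxed molecules of the two sides. The saddle point itself carries a single imaginary frequency of 250i cm-1, and the path runs in one stage.

Next question: what does it cost to distort each partner on the way to the saddle point? The electronic distortion energy of partner B at B3LYP-D3(BJ)/def2-SVP in the gas phase, 4.7 kcal/mol, is smaller than that of partner A, 10.2 kcal/mol. Against this stands an electronic interaction energy of -17.2 kcal/mol between the two distorted partners at the transition state at B3LYP-D3(BJ)/def2-SVP in the gas phase. For the frontier orbitals, the gap from the HOMO of partner B to the LUMO of partner A at B3LYP-D3(BJ)/def2-SVP, 5.5 eV, is smaller than the gap from the HOMO of partner A to the LUMO of partner B at B3LYP-D3(BJ)/def2-SVP, 6.6 eV.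

Now the geometry of the saddle point. The optimised structure has C5-C7 measuring 2.35 Å at the transition state. The forecast of 2.20 Å for C5-C7 was 0.15 Å too short, which counts as a hit. On the nitrogen side the same structure has N6-C3 measuring 2.53 Å. The forecast of 2.60 Å for N6-C3 was 0.07 Å too long, which counts as a hit. For comparison, the product ring has C5-C7 measuring 1.52 Å at the product end of the path and N6-C3 measuring 1.48 Å.

One question remains: the character of the saddle point. The charges are IAO charges and the bond orders are of Wiberg's kind, in the IAO basis, at B3LYP-D3(BJ)/def2-SVP. The two new bonds show a C5-C7 bond order of 0.23 at the transition state and an N6-C3 bond order of 0.14. The bonds already present in the partners stand at a C5-N8 bond order of 1.99, a C7-C3 bond order of 1.65 and an N6-N8 bond order of 1.54. Bond by bond, C5-C7 has made 24% of its change in bond order, and N6-C3 has made 15% of its change in bond order. On average the two forming bonds stand at 19% of their change in bond order. The blind forecast that the transition state would be early holds: the transition state is early.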